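`Fc1c(F)c(F)c([C:2]2=[CH:7][C@@H:1]3[CH:4]=[CH:10][C@H:6]2[CH2:9][CH2:3]3)c(F)c1F`

The pentafluorophenyl group sits on C2, one end of the double bond between C2 and C7. C2 is bonded directly to the bridgehead C6, and C7 to the bridgehead C1. A second double bond joins C4 and C10, which link the same two bridgeheads. The third link between C1 and C6 is an unsubstituted two-carbon bridge, C3 and C9. The reaction as drawn is `Fc1c(F)c(F)c([C:2]2=[CH:7][C@@H:1]3[CH:4]=[CH:10][C@H:6]2[CH2:9][CH2:3]3)c(F)c1F>>Fc1c(F)c(F)c(-[c:2]2[cH:7][cH:1][cH:4][cH:10][cH:6]2)c(F)c1F.[CH2:9]=[CH2:3]`. As drawn, from left to right, this step is a retro-Diels-Alder loss of an alkene from a bicyclooctadiene to an arene. C1-C3 and C6-C9 break, and C3 and C9 leave as ethylene. The carbons C2, C7, C1, C4, C10 and C6 stay behind as a benzene ring, with the pentafluorophenyl group still on C2.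

From the structures one would expect the aromatisation of this ring and the opening of the bicyclic cage to carry the step clearly downhill in electronic energy. The forecaster reasoned that the two lost sigma bonds would be only partly repaid by the new pi bond and the arene ring. The forecaster assumed that both sigma bonds would have to stretch in one event before the ring could stabilise the transition state. It reasoned that this event should stay beneath the cost of a stepwise homolysis.

Barriers are counted from the reactant at its lowest located minimum; unless something else is named they are given in electronic energy, in the gas phase, at ωB97M-V/def2-TZVP//B3LYP-D3(BJ)/def2-SVP. For the climb to the saddle point, the calculation arrives at a 35.5 kcal/mol barrier in electronic energy above the reactant at its lowest located minimum at ωB97M-V/def2-TZVP//B3LYP-D3(BJ)/def2-SVP in the gas phase. On this climb, the blind forecast of 39.0 kcal/mol for the barrier in electronic energy above the reactant at its lowest located minimum at ωB97M-V/def2-TZVP//B3LYP-D3(BJ)/def2-SVP in the gas phase was 3.5 kcal/mol too high.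

The next kind of energy brings a 32.7 kcal/mol barrier in electronic energy with zero-point energy above the reactant at its lowest located minimum at ωB97M-V/def2-TZVP//B3LYP-D3(BJ)/def2-SVP in the gas phase. Going from electronic energy to electronic energy with zero-point energy at B3LYP-D3(BJ)/def2-SVP in the gas phase lowers the barrier, counted from the reactant at its lowest located minimum, by 2.8 kcal/mol. Enthalpy comes next, with a 33.1 kcal/mol barrier in enthalpy above the reactant at its lowest located minimum at ωB97M-V/def2-TZVP//B3LYP-D3(BJ)/def2-SVP in the gas phase. Going from electronic energy to enthalpy at B3LYP-D3(BJ)/def2-SVP in the gas phase lowers the barrier, counted from the reactant at its lowest located minimum, by 2.4 kcal/mol. The free energy then stands as a 32.1 kcal/mol barrier in free energy (harmonic, 1 atm) above the reactant at its lowest located minimum at ωB97M-V/def2-TZVP//B3LYP-D3(BJ)/def2-SVP in the gas phase. Going from electronic energy to free energy (harmonic, 1 atm) at B3LYP-D3(BJ)/def2-SVP in the gas phase lowers the barrier, counted from the reactant at its lowest located minimum, by 3.4 kcal/mol. A separate treatment of the low modes yields a 32.3 kcal/mol barrier in free energy (low modes after Grimme, 1 atm) above the reactant at its lowest located minimum at ωB97M-V/def2-TZVP//B3LYP-D3(BJ)/def2-SVP in the gas phase. Going from electronic energy to free energy (low modes after Grimme, 1 atm) at B3LYP-D3(BJ)/def2-SVP in the gas phase lowers the barrier, counted from the reactant at its lowest located minimum, by 3.2 kcal/mol.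

A standard state fixes the reference to which a free energy refers: a set molar concentration for dissolved species, a set pressure for gases. The molar reference gives a 32.1 kcal/mol barrier in free energy (harmonic, 1 M) above the reactant at its lowest located minimum at ωB97M-V/def2-TZVP//B3LYP-D3(BJ)/def2-SVP in the gas phase. With the Grimme treatment it gives a 32.3 kcal/mol barrier in free energy (low modes after Grimme, 1 M) above the reactant at its lowest located minimum at ωB97M-V/def2-TZVP//B3LYP-D3(BJ)/def2-SVP in the gas phase.

The count can also start elsewhere. From the end of the path, the calculation returns a 35.6 kcal/mol barrier in electronic energy above the minimum at the reactant end of the path at ωB97M-V/def2-TZVP//B3LYP-D3(BJ)/def2-SVP in the gas phase.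

The path ends with a -0.3 kcal/mol reaction energy in electronic energy between the minima at the two ends of the path at ωB97M-V/def2-TZVP//B3LYP-D3(BJ)/def2-SVP in the gas phase. The geometry level has a -4.9 kcal/mol reaction energy in electronic energy between the minima at the two ends of the path at B3LYP-D3(BJ)/def2-SVP in the gas phase. Full separation brings a 2.5 kcal/mol reaction energy in electronic energy between the separate, relaxed molecules of the two sides at ωB97M-V/def2-TZVP//B3LYP-D3(BJ)/def2-SVP in the gas phase. For the energy of the whole reaction, the blind forecast of -19.0 kcal/mol for the reaction energy in electronic energy between the separate, relaxed molecules of the two sides at ωB97M-V/def2-TZVP//B3LYP-D3(BJ)/def2-SVP in the gas phase was 21.5 kcal/mol too low.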